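`CC(C)(c1cccc(Cl)c1)[C:5]#[CH:9].C[S:1][OH:2]>>CC(C)(c1cccc(Cl)c1)[C:5](=[CH2:9])[S@@:1](C)=[O:2]`

`CC(C)(OC(F)(F)F)[C:5]#[CH:9].C[S:1][OH:2]>>CC(C)(OC(F)(F)F)[C:5](=[CH2:9])[S@@:1](C)=[O:2]`

The two reactions shown share their class: either one, taken from left to right as drawn, is a syn addition of a sulfenic acid to an alkyne over five centres, giving the vinyl sulfoxide.

The 3-chlorophenyl member and the trifluoromethoxy member have the same sulfenic acid on the left-hand side: S1 carries a methyl group and is bonded to O2, and O2 carries H2. Beside it stands a terminal alkyne, with C9 and C5 joined by a triple bond, a hydrogen on C9, and on C5 a carbon that bears two methyl groups. The right-hand side of each reaction is one molecule. It has two bonds that the left-hand side does not have, C9-H2 and C5-S1, and O2-H2 is gone. C9-C5 is drawn as a double bond on the right-hand side, and C9 is a methylene end. The sulfur-oxygen bond, drawn single on the left-hand side, is drawn double on the right-hand side.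

The one group that is changed stands on the carbon with the two methyl groups: the 3-chlorophenyl member has a 3-chlorophenyl ring there, attached through a ring carbon, and the trifluoromethoxy member has a trifluoromethoxy group, attached through its oxygen. That carbon is bonded to C5, so one atom lies between the changed group and C5, on the left-hand side and on the right-hand side alike.

Two reaction energies within 1.0 kcal/mol of each other are too close to call; otherwise the more negative one is named as the lower; neither the kind of energy nor the level changes: each number is an electronic reaction energy at B3LYP-D3(BJ)/def2-SVP; in the solvent model no structure is relaxed again: reactants and products stand as optimised in the gas phase; for both members the reaction energy is taken between the separate, relaxed molecules of the two sides, right-hand side less left-hand side.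

In the gas phase, -27.6 kcal/mol is computed as the reaction energy of the 3-chlorophenyl member, -29.4 kcal/mol as that of the trifluoromethoxy member, so that the trifluoromethoxy member lies 1.8 kcal/mol lower.

In a conductor-like polarizable continuum model of acetonitrile the 3-chlorophenyl member shows a reaction energy of -26.9 kcal/mol, the trifluoromethoxy member one of -28.0 kcal/mol; the trifluoromethoxy member's reaction energy is the lower of the two, by 1.1 kcal/mol.

The trifluoromethoxy member's reaction energy less the 3-chlorophenyl member's equals the energy of an exchange on paper, in which the trifluoromethoxy member's reaction runs forwards and the 3-chlorophenyl member's backwards.

From the gas phase to the conductor-like model of acetonitrile, +0.7 kcal/mol is the shift of the 3-chlorophenyl member's reaction energy and +1.4 kcal/mol that of the trifluoromethoxy member's; the difference reads -1.8 kcal/mol in the gas phase and -1.1 kcal/mol in the conductor-like model of acetonitrile and so changes by 0.7 kcal/mol.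

For 217 pairs from 172 reactions of the class, a pair's difference changes by a median of 0.5 kcal/mol, against 0.7 kcal/mol for a reaction energy alone, both as sizes; in eight pairs out of ten the change is 0.9 kcal/mol or less; 144 pairs can be ranked in the gas phase, and in the conductor-like model of acetonitrile the ranking is unchanged in 133, reversed in none and lost, as too close, in 11; that count includes this pair.

If the pair is a new one of this class, take the difference in the conductor-like model of acetonitrile to be its value in the gas phase: within 0.9 kcal/mol of that value eight times out of ten; in 133 of the 144 ranked pairs the lower member stays the same; for a single reaction energy the median shift is 0.7 kcal/mol, above the difference's 0.5 kcal/mol yet under two times that; the counts compare one setting with the other and give no verdict on the continuum model.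

This pair: a change of 0.7 kcal/mol in the difference, within the 0.9 kcal/mol that covers eight pairs in ten; in the gas phase as in the conductor-like model of acetonitrile, the lower reaction energy belongs to the trifluoromethoxy member.

How often such an estimate holds was counted on some computed cases of the class; for further cases it may hold less often.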